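How much does one group on a ring carbon matter when a four-membered ring snaps open to a chain of four carbons?

Each reactant has a four-membered ring with one double bond, and the two differ only in what hangs on that ring. The tert-butoxy member, `CC(C)(C)O[C@H]1C=CC1`, carries its group through an oxygen. The cyclobutyl member, `C1=C[C@@H](C2CCC2)C1`, carries a saturated ring of carbons through a carbon. In labels, the tert-butoxy member opens as `CC(C)(C)O[C@H:7]1[CH:9]=[CH:4][CH2:2]1>>CC(C)(C)O/[CH:7]=[CH:9]/[CH:4]=[CH2:2]` and the cyclobutyl member as `C1CC([C@@H:7]2[CH:9]=[CH:4][CH2:2]2)C1>>C1CC(/[CH:7]=[CH:9]/[CH:4]=[CH2:2])C1`.

The bonds change in the same way in both. C7-C2 breaks, C7-C9 rises to a double bond, C4-C2 rises to a double bond, and C9-C4 drops to a single bond. The varied group stands on C7, an atom that loses a ring bond, and this places the change directly on a reacting atom, at one end of the bond that breaks. The other end of that bond, C2, is a methylene group in both members.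

Three things stay open. How high is the barrier in each member? What does the transition state look like at C7-C2? Where does each opening end?

Start with the energy needed to open the ring. What follows is electronic energy at ωB97M-V/def2-TZVP on geometries from B3LYP-D3(BJ)/def2-SVP in the gas phase wherever nothing else is named, with each barrier counted from the reactant at its lowest located minimum. For this ring opening, going from the tert-butoxy member to the cyclobutyl member raises the barrier in electronic energy above the reactant at its lowest located minimum at ωB97M-V/def2-TZVP//B3LYP-D3(BJ)/def2-SVP in the gas phase by 8.8 kcal/mol, from 26.5 kcal/mol to 35.3 kcal/mol.

Now the transition states. The group sits on C7, and the bond to ask about next is C7-C2. How long is it at the saddle point, and how much of its change in bond order has it made there? The bond orders are of Wiberg's kind, in the IAO basis, at B3LYP-D3(BJ)/def2-SVP. The two members are about the same in the C7-C2 distance and the share of its change in bond order that C7-C2 has made, all at the transition state.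

Where along the path does the saddle point stand in each member? The transition state is central in both members.

Then the end of the step. Each product is an open chain, with C7-C9 and C4-C2 as double bonds, C9-C4 as a single bond between them, and the group still on C7. In the calculation, the reaction energy in electronic energy between the separate, relaxed molecules of the two sides at ωB97M-V/def2-TZVP//B3LYP-D3(BJ)/def2-SVP in the gas phase for the tert-butoxy member, -12.4 kcal/mol, is lower than that for the cyclobutyl member, -10.5 kcal/mol.

One question remains for the barriers. Does their order stay the same at the level that supplied the geometries? The barrier in electronic energy above the reactant at its lowest located minimum at B3LYP-D3(BJ)/def2-SVP in the gas phase for the cyclobutyl member, 33.1 kcal/mol, is higher than that for the tert-butoxy member, 23.4 kcal/mol.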